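Let us put on the board what the forecaster could see, and what it could not. It had the two drawn molecules, the list of bonds that change, the method and the medium. It had no energy, no distance and no bond order from the calculation.

To fix the names: partner A is `[CH:5]#[N+:6][NH-:7]`, which bears C5, N6 and N7, and partner B is `[CH2:1]=[CH:2]C(=O)OC`, which bears C1 and C2. The product is `COC(=O)[C@H:2]1[CH:5]=[N:6][NH:7][CH2:1]1`, a five-membered ring that carries the ester group on C2. Read off the drawing, C5-C2 forms and N7-C1 forms, and no bond of either molecule breaks. C2 is the alkene carbon that bears the ester group, and C1 is the bare methylene end. So the carbon terminus of the three-atom unit goes to the substituted carbon, and the nitrogen terminus goes to the unsubstituted one.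

Now the forecaster's line of thought. The forecaster reasoned that a step which only makes new sigma bonds should release much energy. It therefore expected a transition state that comes early on the path, with both new bonds still long. The forecaster thought that C1 would be the more electrophilic alkene carbon and that C5 would be the more nucleophilic end of its molecule. The pairing asked about joins them crosswise, and the forecaster expected that mismatch to cost some energy. It also expected N7-C1 to be somewhat shorter than C5-C2, with the difference between the two lengths staying small. The forecaster judged that the parent three-atom unit should be very reactive, so that the barrier from a weakly bound complex would stay small.

We turn to the geometry of the saddle point, where the reacting atoms form a ring of five atoms and the ester carbonyl group is s-cis to the C1-C2 double bond. For the carbon-carbon contact the optimised structure has a C5-C2 distance of 2.39 Å at the transition state. The forecast of 2.32 Å for C5-C2 was 0.07 Å too short, which counts as a hit. At the other end of the ring we find an N7-C1 distance of 2.28 Å. On this nitrogen-carbon contact, the forecast of 2.18 Å for N7-C1 was 0.10 Å too short, which counts as a hit. For scale, the finished ring has a C5-C2 distance of 1.52 Å at the product end of the path and an N7-C1 distance of 1.47 Å.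

How far have the bonds come at that point? A word on definitions before we answer: bond orders are Wiberg bond orders in the IAO basis and charges are IAO charges, at B3LYP-D3(BJ)/def2-SVP. In those terms, C5-C2 has made 23% of its change in bond order at the transition state, and N7-C1 has made 28% of its change in bond order. Over the pair, on average the two forming bonds stand at 25% of their change in bond order. The motion across the saddle point belongs to a single imaginary frequency of 362i cm-1, and along the path N7-C1 and C5-C2 change together. As to where the saddle point lies on the path, the blind forecast that the transition state would be early holds: this is an early transition state.

What remains is the height of the climb, and for that we need a convention: unless something else is named, an energy here is an enthalpy at ωB97M-V/def2-TZVP on geometries from B3LYP-D3(BJ)/def2-SVP in the gas phase, and a barrier is counted from the complex of the two partners. The end of the path gives us a reaction energy in enthalpy between the minima at the two ends of the path at ωB97M-V/def2-TZVP//B3LYP-D3(BJ)/def2-SVP in the gas phase that comes to -57.7 kcal/mol. Before we settle on one barrier we look at a neighbouring method on the same geometries, which yields a barrier in enthalpy above the complex of the two partners at ωB97X-D/def2-SVP//B3LYP-D3(BJ)/def2-SVP in the gas phase that comes to 10.1 kcal/mol. Another one gives a barrier in enthalpy above the complex of the two partners at B3LYP-D3(BJ)/6-31G(d)//B3LYP-D3(BJ)/def2-SVP in the gas phase that comes to 7.0 kcal/mol. The reference calculation arrives at a barrier in enthalpy above the complex of the two partners at ωB97M-V/def2-TZVP//B3LYP-D3(BJ)/def2-SVP in the gas phase that comes to 8.3 kcal/mol. Set against that number, the blind forecast of 11.0 kcal/mol for the barrier in enthalpy above the complex of the two partners at ωB97M-V/def2-TZVP//B3LYP-D3(BJ)/def2-SVP in the gas phase was 2.7 kcal/mol too high.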